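All the forecaster could see was the drawing of the reaction, with the changing bonds marked; it could see no energy and no length from the calculation. The drawing is this: `Nc1ccc(C#CCC[N:2]2CCC(O)(Cc3ccc(F)cc3)CC2)cc1.C[CH2:9][Br:8]>>C[CH2:9][N@+:2]1(CCC#Cc2ccc(N)cc2)CC[C@@](O)(Cc2ccc(F)cc2)CC1.[Br-:8]`.

What happens here is an SN2 attack on an alkyl halide by a tertiary amine.

The substrate is built on a six-membered ring with one nitrogen, N2. That nitrogen carries a four-carbon alkyne chain with an aminophenyl group at its far end. The ring carbon opposite N2 bears a hydroxyl group and a fluorobenzyl group. The other partner is a two-carbon bromide, and its methylene carbon is C9. The bond N2-C9 forms and the bond C9-Br8 breaks, so two neutral molecules give an ammonium cation and a bromide anion.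

The forecaster reasoned that only the attraction inside the new ion pair would steady the growing charge. It judged that the good bromide leaving group and the strong amine nucleophile should lower the barrier. The forecaster thought that the three carbon groups on N2 and the methyl group on C9 should push the other way. It judged the aminophenyl alkyne and the hydroxyl group too remote to count for much. The forecaster concluded with a single figure for the barrier.

For the geometry, the forecaster reasoned that C9-Br8 would have to stretch past its normal length for the ion pair to gain stability. It expected N2-C9 to stay longer than the final bond, with the groups around both atoms keeping the two apart.

A neural network potential named OrbMol v2 gave the coordinates and energies.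

On energies, gas-phase electronic energy is meant, counted from the two partners' complex, unless said otherwise.

For this displacement the calculation arrives at a 27.7 kcal/mol barrier. The path began from a single starting conformer.

The blind forecast of 25.0 kcal/mol for the barrier lay 2.7 kcal/mol too low.

Next comes the state of the two bonds. Bond orders (Wiberg) and charges stem from GFN2-xTB.

The saddle point has N2-C9 with a bond order of 0.32 in the transition structure and C9-Br8 with a bond order of 0.55.

On the partners as wholes, the substrate has given up charge at the saddle point, and the bromoethane has taken up charge at the transition state.

Now to the distances themselves, beginning with the new bond. The computed structures show an N2-C9 length of 1.52 Å at the path's product end and an N2-C9 distance of 2.03 Å at the saddle.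

The forecast of 2.08 Å for N2-C9 was 0.05 Å too long.

The bond to bromine comes out with C9-Br8 of length 1.96 Å at the path's reactant end and a C9-Br8 distance of 2.51 Å at the saddle point.

The guess of 2.53 Å for C9-Br8 was 0.02 Å too long. The potential was fitted to ωB97M-V with def2-TZVPD.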